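The reactant end of the path, before any bond has started to change, holds two molecules, methanol and an imine, and the whole change reads `[CH3:9][OH:4].C[C:3](C)=[N:6]c1cc(F)cc(F)c1>>[CH2:9]=[O:4].C[CH:3](C)[NH:6]c1cc(F)cc(F)c1`. As drawn, from left to right, this step is an uncatalysed transfer of two hydrogens from an alcohol to an imine.

In methanol, `[CH3:9][OH:4]`, carbon C9 carries three hydrogens, among them the named H9, and a single bond to oxygen O4. O4 carries the hydroxyl hydrogen H4. C9 bears no carbon substituent. In the imine, `C[C:3](C)=[N:6]c1cc(F)cc(F)c1`, C3 carries two methyl groups and is joined by a double bond to N6. N6 has one other substituent, a six-membered phenyl ring. That ring bears a fluorine atom at each of its two meta positions, and its ortho and para positions carry hydrogen. On the reactant side, C3 and N6 carry no hydrogen at all.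

The labels show what has to happen. H9 moves from carbon to carbon, from C9 to C3. H4 moves from oxygen to nitrogen, from O4 to N6. H9-C3 forms and H4-N6 forms, while H9-C9 breaks and O4-H4 breaks: two bonds form and two break. In the same step, C9-O4 rises to a double bond and C3-N6 drops to a single bond.

The product end of the path again holds two molecules. The first is formaldehyde, `[CH2:9]=[O:4]`, in which C9 keeps its two remaining hydrogens and O4 carries none. The second is a secondary amine, `C[CH:3](C)[NH:6]c1cc(F)cc(F)c1`. Its C3 carries the two methyl groups, the former H9 and N6, so that an isopropyl group now stands on nitrogen. Its N6 carries C3, the former H4 and the same fluorinated phenyl ring. The two methyl groups and the ring with its two fluorine atoms pass through the step with their own bonds absent from the list of changes. All the bonds that change lie among C9, O4, C3, N6 and the two moving hydrogens.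

How far a bond has come means the share that it has made of its change in Wiberg bond order between the path's two ends; energies are electronic, at B3LYP-D3(BJ)/def2-SVP, in the gas phase, counted from the complex of the two partners. 31.6 kcal/mol up to the saddle point, +0.1 kcal/mol from end to end of the path. The saddle point in numbers: H9-C3 1.52 Å (bond order 0.32), H4-N6 1.11 Å (bond order 0.65), H9-C9 1.27 Å (bond order 0.59) and O4-H4 1.44 Å (bond order 0.24). The 38 steps of its class, computed alike, have a median of 52% for how far the four forming and breaking bonds have come at the saddle point, and eight of ten lie between 49% and 56%; here it is 54% on the mean: this step lies inside that span. Of these steps the half with a reaction energy of +2.2 kcal/mol or under has its saddle points at a median of 50%, the other half at 53%: in this class the bonds have come less far at the saddle points of the less uphill steps; this step is of the less uphill half. From class to class: of the 116 classes computed alike, the third whose median reaction energies are the most downhill (-107.7 kcal/mol to -31.9 kcal/mol) has its classes' saddle points at a median of 27%, the middle third 40%, the third at the uphill end (-6.0 kcal/mol to +37.8 kcal/mol) 51%; this step's class, at +2.2 kcal/mol, is of the last third; for related steps textbooks know this direction, the more downhill the earlier the saddle point, as the Hammond postulate. A next step of this step's class has 4 points to allow for around the class's median: eight of ten or more of its steps keep within that; less far the less uphill that next step is.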